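In `C[C:2](=[CH2:8])[N-:6][N+:4]#[C:1]C1CCC1>>C[C:2]1=[N:6][N:4]=[C:1](C2CCC2)[CH2:8]1` the one bond to be made is C1-C8. No bond has to break outright, yet the drawing shows changes of order along the chain: C1-N4 drops to a double bond, C2-C8 drops to a single bond, and N6-C2 rises to a double bond. N6-N4 is drawn single on both sides.

As drawn, from left to right, this step is a 1,5-electrocyclisation of an N-vinyl nitrile imine.

What sits on these atoms? C1 carries the cyclobutyl group, C2 carries the methyl group, and C8 is a methylene end. In the reactant, N6 bears the formal negative charge and N4 the formal positive one. The product is neutral as drawn and holds a five-membered ring. Three things are open: how close the two chain ends stand at the saddle point, how far the bonds have changed there, and how high the climb is.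

Start with the distance. The optimised structure has a C1-C8 distance of 2.40 Å at the transition state, beside a C1-C8 distance of 1.50 Å at the product end of the path.

How far has the new bond come at that distance? The bond orders are of Wiberg's kind, in the IAO basis and the charges are IAO charges. In the calculation, C1-C8 stands at 26% of its change in bond order at the transition state, with a C1-C8 bond order of 0.32. Where, then, does this point lie on the path? The saddle point is early.

What has happened meanwhile to the bonds of the chain? At C2 the saddle point has an N6-C2 bond order of 1.32 at the transition state and a C2-C8 bond order of 1.53. At N4 it has a C1-N4 bond order of 2.04 and an N6-N4 bond order of 1.33. Do these changes run as one movement, or does the path divide them into separate parts? Along the path the bonds change in one stage.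

Does charge shift onto either end of the new bond on the way up? The calculation places -0.39 e on C8 at the reactant end of the path and -0.39 e on C8 at the transition state. The other end has -0.01 e on C1 at the reactant end of the path and 0.06 e on C1 at the transition state.

How high is the climb to this structure? What follows is electronic energy at B3LYP-D3(BJ)/def2-SVP in the gas phase, with each barrier counted from the reactant at its lowest located minimum, wherever nothing else is named. The calculation gives a barrier of 17.3 kcal/mol at B3LYP-D3(BJ)/def2-SVP in the gas phase, in electronic energy, above the reactant at its lowest located minimum.

Where does the step end, once the ring is closed? The computed answer is a reaction energy of -39.6 kcal/mol at B3LYP-D3(BJ)/def2-SVP in the gas phase, in electronic energy, between the reactant and the product, each at its lowest located minimum. On the same geometries the more reliable ωB97M-V/def2-TZVP gives this step a reaction energy of -50.0 kcal/mol.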